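The 3-nitrophenyl member: `O=[N+]([O-])c1cccc([C@H:2]2[CH:3]=[CH:5][CH2:7][S@:6](=O)[O:8]2)c1>>O=[N+]([O-])c1cccc(/[CH:2]=[CH:3]/[CH:5]=[CH2:7])c1.O=[S:6]=[O:8]`. The methoxymethyl member: `COC[C@@H:2]1[CH:3]=[CH:5][CH2:7][S@@:6](=O)[O:8]1>>COC/[CH:2]=[CH:3]/[CH:5]=[CH2:7].O=[S:6]=[O:8]`. Each of the two reactions drawn here, read from left to right, is a retro-hetero-Diels-Alder loss of sulfur dioxide from a sultine to a diene.

The one change between the two structures stands on C2: the 3-nitrophenyl member bears a 3-nitrophenyl group there, the methoxymethyl member a methoxymethyl group. In the 3-nitrophenyl member a benzene ring is attached directly to C2, with the nitro group meta to that link; in the methoxymethyl member a methylene carbon is attached to C2 and carries the methoxy oxygen. Each reactant is a six-membered ring of C2, C3, C5, C7, S6 and O8. C2 carries one hydrogen and the varied group and is bonded to O8 and C3. C3 and C5 are joined by the ring's double bond, C7 is a methylene carbon between C5 and S6, and S6 bears a second oxygen outside the ring. Two bonds break in both reactions: C7-S6 and C2-O8. In the same step C5-C3 drops to a single bond, while C3-C2, C7-C5 and O8-S6 each rise to a double bond. C2, the atom bearing the varied group, is itself one end of the breaking bond C2-O8. The products are sulfur dioxide, made of S6, O8 and the second oxygen, and a diene on the chain C2, C3, C5, C7, trans about C3-C2, with the varied group on C2 and a methylene end at C7.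

Either member's barrier starts from the reactant at its lowest located minimum; both kinds of energy rest on the geometries computed at B3LYP-D3(BJ)/def2-SVP, and the harmonic frequencies are computed there too; which barrier is the lower is said only for gaps over 1.0 kcal/mol; every barrier below is computed at B3LYP-D3(BJ)/def2-SVP in the gas phase; 298.15 K and 1 atm, ideal gas, are the conditions of the free energies. In electronic energy the barrier is 15.9 kcal/mol for the 3-nitrophenyl member and 19.0 kcal/mol for the methoxymethyl member; between the two lies a gap of 3.1 kcal/mol, the 3-nitrophenyl member being the lower. The barriers in free energy are 15.1 kcal/mol for the 3-nitrophenyl member and 17.1 kcal/mol for the methoxymethyl member: the two lie 2.0 kcal/mol apart, and the 3-nitrophenyl member has the lower barrier. From electronic energy to free energy the 3-nitrophenyl member's barrier moves by -0.8 kcal/mol and the methoxymethyl member's by -1.9 kcal/mol; the gap, the methoxymethyl member's barrier less the 3-nitrophenyl member's, goes from +3.1 kcal/mol to +2.0 kcal/mol: a move of 1.1 kcal/mol. Over 240 counted pairs, made of 221 reactions of this class, the median size of a barrier's move is 2.0 kcal/mol, that of a gap's move 0.3 kcal/mol; 0.6 kcal/mol or less holds for eight of ten gaps; 117 of the pairs have a gap that is called in electronic energy: in free energy the order is kept in 109 of these, turned round in none and too close to call in 8; this pair is among those counted. Should a further pair of this class come up, take the gap in electronic energy as the estimate of the gap in free energy, usually to within 0.6 kcal/mol; against a gap's 0.3 kcal/mol, a barrier's own median move is 2.0 kcal/mol: twice as much or more; the 0.6 kcal/mol comes from the spread of the gaps' moves and holds nothing of the error of the harmonic treatment. Here the gap moves by 1.1 kcal/mol and so lies beyond the 0.6 kcal/mol that eight of ten keep; the order of the two holds, with the 3-nitrophenyl member the lower in electronic energy as in free energy.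

How often such an estimate holds was counted on some computed cases of the class; for further cases it may hold less often.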